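We begin with what the forecaster could see: the two structures, the bonds that change, the level, the medium and the question asked. It could see no number of the calculation. So let us put the step on the board the way it saw it, `C=[C:9]([C:4]#N)/[CH:2]=[N:3]/C>>C=[C:9]=[CH:2][N:3](C)[C:4]#N`, and read it slowly from left to right.

The cyano group leaves C9 for N3. C9-C4 breaks and N3-C4 forms, while C2-N3 drops to a single bond and C9-C2 rises to a double bond. The methylene end keeps its double bond to C9, and the cyano group keeps its triple bond.

Now let us follow the forecaster's thinking. The forecaster pictured a four-membered arrangement of C9, C2, N3 and C4 at the saddle point. It reasoned that C4 would have to share its bonding between two termini at once. It thought the conjugation of the reactant would be lost on the way, and it expected these two costs to fix the barrier. The forecaster expected both partial bonds to be stretched, with the forming N3-C4 shorter than the breaking C9-C4. It judged that the new bond from nitrogen to the cyano carbon would only partly repay the cumulated double bonds of the product. The forecaster concluded that the step should be uphill, and it inferred a transition state lying late on the path.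

With that on the board, we turn to the optimised saddle point and take the forming bond to begin with. The computed structure has N3-C4 measuring 1.45 Å at the transition state, and the forecast of 1.95 Å for N3-C4 was 0.50 Å too long. For comparison, the path ends with N3-C4 measuring 1.34 Å at the product end of the path.

On the other side of the migrating carbon, the path starts with C9-C4 measuring 1.44 Å at the reactant end of the path. The saddle point has C9-C4 measuring 1.87 Å at the transition state: the forecast of 2.05 Å for C9-C4 was 0.18 Å too long.

Next comes the height of the climb, and we should say how we count it. What follows is electronic energy at M06-2X/def2-TZVP on geometries from B3LYP-D3(BJ)/def2-SVP in the gas phase wherever nothing else is named, with each barrier counted from the minimum at the reactant end of the path. On the geometries optimised at B3LYP-D3(BJ)/def2-SVP, the saddle point's and those of the minima on both sides, the barrier in electronic energy above the minimum at the reactant end of the path in the gas phase comes to 69.3 kcal/mol at B3LYP-D3(BJ)/def2-SVP, 75.1 kcal/mol at ωB97M-V/def2-TZVP and 74.8 kcal/mol at M06-2X/def2-TZVP. The blind forecast of 39.0 kcal/mol for the barrier in electronic energy above the minimum at the reactant end of the path at M06-2X/def2-TZVP//B3LYP-D3(BJ)/def2-SVP in the gas phase was 35.8 kcal/mol too low. For the step as a whole we have a reaction energy in electronic energy between the minima at the two ends of the path at M06-2X/def2-TZVP//B3LYP-D3(BJ)/def2-SVP in the gas phase that comes to 23.9 kcal/mol.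

How far have the bonds come at the saddle point? We need a scale for that question, and here it is: bond orders are Wiberg bond orders in the IAO basis and charges are IAO charges, at B3LYP-D3(BJ)/def2-SVP. The migrating carbon C4 carries an N3-C4 bond order of 0.93 at the transition state and a C9-C4 bond order of 0.50. Along C9, C2 and N3 we read a C9-C2 bond order of 1.38 and a C2-N3 bond order of 1.37. N3-C4 has covered 79% of the way to its product bond order, and C9-C4 has covered 53% of the way to its product bond order. The path runs in one stage, and along the path C9-C4 lags behind N3-C4. The structure has a synchronicity of 0.81 at the transition state. The two forming and breaking bonds have made 66% of their change in bond order on average at the transition state. On the position of the saddle, the blind forecast that the transition state would be late holds: the saddle point is late.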